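Which bonds have to be made and broken, and between which labelled atoms, in the step `N#CC[N:8]=[N+:7]=[N-:5].C=CC[CH:9]=[CH2:4]>>C=CC[C@@H:9]1[N:5]=[N:7][N:8](CC#N)[CH2:4]1`? The step drawn here, read from left to right, is a 1,3-dipolar cycloaddition of an azide to an alkene. Two bonds have to be made, N8-C4 and N5-C9, and no pair of bonded atoms is parted: what is given up lies in the bond orders. C4-C9 drops to a single bond, and N8-N7 drops to a single bond. N7-N5 is drawn as a double bond on both sides of the arrow.

The azide is a chain of three nitrogens, N8, N7 and N5, drawn with a formal positive charge on the middle atom N7 and a formal negative charge on the terminal atom N5. N8 is the substituted end: it carries a methylene group, and that methylene carries the cyano group. The alkene partner is a chain of five carbons with a double bond at each end and one methylene group between them. One of those double bonds takes part, C4-C9. C4 is its unsubstituted methylene end; C9 carries one hydrogen and the allyl group, which holds the other double bond. That other double bond and the cyano group are drawn unchanged in the product.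

The product holds a new five-membered ring of N8, N7, N5, C9 and C4, with no formal charges on it. N8 bears the cyanomethyl group, C4 is a ring methylene, and C9 bears its hydrogen and the allyl group and is a stereocentre, drawn as one configuration.

Geometries from B3LYP-D3(BJ)/def2-SVP; on them electronic energies in the gas phase, barriers from the separated molecules. Between B3LYP-D3(BJ)/def2-SVP and B3LYP-D3(BJ)/def2-TZVP this step's barrier moves by +3.7 kcal/mol: from 11.6 kcal/mol to 15.3 kcal/mol. That move has a median of +4.2 kcal/mol in its class (443 steps computed alike) and runs from +3.4 kcal/mol to +5.3 kcal/mol in eight of ten: this step lies inside that span. A next step of this class computed alike: its barrier at B3LYP-D3(BJ)/def2-SVP plus the class's median, give or take 1.1 kcal/mol, is what to expect at B3LYP-D3(BJ)/def2-TZVP: it held in eight of ten or more of these steps. For this step too the sum came within the allowance: 15.8 kcal/mol, 0.5 kcal/mol from its barrier at B3LYP-D3(BJ)/def2-TZVP.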